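`[H]/N=C\C[NH:3]C.[N:5]#[N:2]`

Only one position changes in this series: the group on N3. Five groups are tried there: 2-iminoethyl (cis), formamidomethyl, propargyl, 3-methylbut-3-en-2-yl and carboxymethyl. What has to be known before any number can mean anything? What stays fixed.

Take the 2-iminoethyl (cis) member, `[H]/N=C\C[NH:3]C.[N:5]#[N:2]>>[H]/N=C\C[N:3](C)/[N:5]=[N:2]\[H]`. The amine nitrogen N3 carries a methyl group, the hydrogen H3 and the varied group, and it meets the nitrogen molecule `[N:5]#[N:2]`, whose atoms are N5 and N2. The same change is drawn in all five members. N3-N5 forms, N2-H3 forms and N3-H3 breaks, which makes two new bonds and one lost. N5-N2 is drawn as a triple bond in the partner and as a double bond in the product. At the transition state the reacting atoms N3, H3, N2 and N5 form a ring of four atoms in every member.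

What differs lies outside that ring, starting at the carbon attached to N3. In four of the amines that carbon is a methylene: `[H]/N=C\CNC`, `CNCNC=O`, `C#CCNC` and `CNCC(=O)O`. In `C=C(C)C(C)NC` it bears a methyl group as well. The next atom out also sorts the groups. In the 2-iminoethyl (cis) group it is a carbon double-bonded to nitrogen, in the carboxymethyl group a carbon double-bonded to oxygen, in the propargyl group a carbon triple-bonded to carbon, and in the 3-methylbut-3-en-2-yl group a carbon double-bonded to carbon. The formamidomethyl group puts a nitrogen there, with the carbon-oxygen double bond one atom beyond it.

Three questions are open. How high is each barrier, how wide is the spread, and what else changes from group to group?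

Energies come next, and the level is ωB97M-V/def2-TZVP//B3LYP-D3(BJ)/def2-SVP in the gas phase and the energies are given in electronic energy, unless something else is named; a barrier is counted from the complex of the two partners. Begin with the 2-iminoethyl (cis) and formamidomethyl groups: the barrier in electronic energy above the complex of the two partners at ωB97M-V/def2-TZVP//B3LYP-D3(BJ)/def2-SVP in the gas phase for the 2-iminoethyl (cis) member, 99.7 kcal/mol, and that for the formamidomethyl member, 98.7 kcal/mol, are about the same. The propargyl and 3-methylbut-3-en-2-yl groups come next: the barrier in electronic energy above the complex of the two partners at ωB97M-V/def2-TZVP//B3LYP-D3(BJ)/def2-SVP in the gas phase for the propargyl member, 97.7 kcal/mol, and that for the 3-methylbut-3-en-2-yl member, 98.6 kcal/mol, are about the same. The carboxymethyl group remains, with a barrier of 99.7 kcal/mol in electronic energy above the complex of the two partners at ωB97M-V/def2-TZVP//B3LYP-D3(BJ)/def2-SVP in the gas phase for the carboxymethyl member. How wide is the spread? The series covers a range of 2.0 kcal/mol between the lowest and the highest value of the barrier in electronic energy above the complex of the two partners at ωB97M-V/def2-TZVP//B3LYP-D3(BJ)/def2-SVP in the gas phase in the series. Beside it stands a range of 2.1 kcal/mol between the lowest and the highest value of the barrier in electronic energy above the complex of the two partners at B3LYP-D3(BJ)/def2-SVP in the gas phase in the series.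

What other quantity changes from member to member? Take the reaction energy. For the 2-iminoethyl (cis) group the calculation arrives at a reaction energy for the 2-iminoethyl (cis) member of 61.2 kcal/mol in electronic energy between the minima at the two ends of the path at ωB97M-V/def2-TZVP//B3LYP-D3(BJ)/def2-SVP in the gas phase. The formamidomethyl group has a reaction energy for the formamidomethyl member of 59.4 kcal/mol in electronic energy between the minima at the two ends of the path at ωB97M-V/def2-TZVP//B3LYP-D3(BJ)/def2-SVP in the gas phase. Alongside these stand a reaction energy for the propargyl member of 59.3 kcal/mol in electronic energy between the minima at the two ends of the path at ωB97M-V/def2-TZVP//B3LYP-D3(BJ)/def2-SVP in the gas phase and a reaction energy for the 3-methylbut-3-en-2-yl member of 59.8 kcal/mol in electronic energy between the minima at the two ends of the path at ωB97M-V/def2-TZVP//B3LYP-D3(BJ)/def2-SVP in the gas phase. The carboxymethyl group comes out with a reaction energy for the carboxymethyl member of 60.3 kcal/mol in electronic energy between the minima at the two ends of the path at ωB97M-V/def2-TZVP//B3LYP-D3(BJ)/def2-SVP in the gas phase.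

Where on the path does the saddle point stand? Here bond orders are Wiberg bond orders in the IAO basis and charges are IAO charges, at B3LYP-D3(BJ)/def2-SVP. The transition state is late in all five members. What, then, is the distance between the two atoms of the new nitrogen-nitrogen bond? The optimised structures have an N3-N5 distance of 1.98 Å at the transition state of the 2-iminoethyl (cis) member, and an N3-N5 distance of 2.00 Å at the transition state of the formamidomethyl member. The remaining groups show an N3-N5 distance of 1.96 Å at the transition state of the propargyl member, an N3-N5 distance of 1.96 Å at the transition state of the carboxymethyl member and an N3-N5 distance of 1.97 Å at the transition state of the 3-methylbut-3-en-2-yl member.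

And the hydrogen in transit between N3 and N2? N3-H3 and N2-H3 are about equally far along at the transition state of the carboxymethyl member. At the transition state of the propargyl member, N3-H3 and N2-H3 are about equally far along. Does either of the two new bonds stand out anywhere? At the transition state of the 2-iminoethyl (cis) member, N2-H3 is further along than N3-N5. At the transition state of the formamidomethyl member, N2-H3 is further along than N3-N5.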